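The question is which bonds change in `C[B:9](C)[CH2:6][C:7](C(F)F)=[O:5]>>C[B:9](C)[O:5][C:7](C(F)F)=[CH2:6]`, what the barrier of this step comes to in two kinds of calculation on one set of geometries, and what allowance that leaves for a next step of its class.

The reactant `C[B:9](C)[CH2:6][C:7](=[O:5])C(F)F` is a ketone with boron on the carbon next to the carbonyl group. Boron B9 bears two methyl groups, and its third bond goes to the methylene carbon C6. C6 bears two hydrogens and is joined to the carbonyl carbon C7. C7 carries the difluoromethyl group, whose carbon holds two fluorines and one hydrogen, and it is joined to O5 by a double bond. The four atoms B9, C6, C7 and O5 form an open chain, with boron at one end and oxygen at the other.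

As drawn, from left to right, this step is a 1,3-shift of boron from carbon to oxygen in an alpha-boryl ketone.

One bond forms, one bond breaks, and two bonds change their order, all of them among these four atoms. B9-O5 forms, and B9-C6 breaks. C6-C7 rises to a double bond. C7-O5 drops to a single bond. Neither side of the reaction holds a ring or a formal charge, and boron has three bonds on each side. In the product `[CH2:6]=[C:7]([O:5][B:9](C)C)C(F)F`, the new bonds are the boron-oxygen bond and the carbon-carbon double bond. B9 now bears O5 beside its two methyl groups, O5 links boron to C7, and C6 is a methylene end on C7, which still carries the difluoromethyl group.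

Both barriers are electronic energies in the gas phase, counted from the reactant at its lowest located minimum, on geometries from B3LYP-D3(BJ)/def2-SVP. This step's barrier reads 15.5 kcal/mol at B3LYP/def2-SVP and 16.0 kcal/mol at B3LYP-D3(BJ)/def2-SVP, a move by +0.5 kcal/mol. The 64 steps of its class computed alike show +0.9 kcal/mol in the median for that change, eight of ten between +0.1 kcal/mol and +1.4 kcal/mol: this step lies inside that span. A next step of this class computed alike: its barrier at B3LYP/def2-SVP plus the class's median, give or take 0.8 kcal/mol, is what to expect at B3LYP-D3(BJ)/def2-SVP: it held in eight of ten or more of these steps. On this step itself 15.5 kcal/mol with the median added gives 16.4 kcal/mol, 0.4 kcal/mol from the 16.0 kcal/mol at B3LYP-D3(BJ)/def2-SVP: within that allowance; taken as it is, the barrier at B3LYP/def2-SVP misses that at B3LYP-D3(BJ)/def2-SVP by 0.5 kcal/mol; this step is one of the 64 steps counted.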